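We start where the forecaster started, with one look at the board: `CCOc1ccc(-[c:9]2[n:1][s:5][c:8](=O)[o:4]2)s1>>CCOc1ccc([C:9]#[N+:1][S-:5])s1.O=[C:8]=[O:4]`. As drawn, from left to right, this step is a loss of carbon dioxide from a 1,3,4-oxathiazol-2-one to a nitrile sulfide. The forecaster thought at once of the very stable carbon dioxide as the prize that should pull this ring apart, and it reasoned that the high-energy dipole left behind would be the cost.

Let us read the drawing slowly before we go on. C9, N1, S5, C8 and O4 make up a five-membered ring. The thiophene ring with its ethoxy group stands on C9, and C8 carries the carbonyl oxygen. Two bonds break, C9-O4 and S5-C8. C8-O4 rises to a double bond in the carbon dioxide, and the right-hand side shows C9 and N1 joined by a triple bond with the sulfur at the end of the chain.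

The forecaster reasoned that the thiophene ring on C9 should help the developing dipole as a pi donor, and it judged that this help would stay modest. The forecaster judged the barrier from the stable starting ring and from the price of the dipole. Then come the two breaking bonds. The forecaster thought S5-C8 the weaker and longer of the pair in the reactant, and it expected that bond to be the more stretched at the saddle point. The forecaster reasoned that C9-O4 should keep some double-bond character from the lone pair on O4, and it expected that bond to stretch the less. The forecaster expected both bonds to be partly broken and both fragments partly formed, and it concluded that the transition state should lie about midway along the path.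

Now we turn to the optimised structures and take the two bonds one at a time. On the oxygen side of the ring the calculation has C9-O4 at 1.37 Å at the reactant end of the path, then C9-O4 at 2.05 Å at the transition state. The forecast of 1.95 Å for C9-O4 came out 0.10 Å too short, which counts as a hit. On the sulfur side the optimised geometry has S5-C8 at 1.79 Å at the reactant end of the path, then S5-C8 at 2.12 Å at the transition state. The forecast of 2.40 Å for S5-C8 came out 0.28 Å too long. The guess that S5-C8 would be the more stretched of the two bonds does not hold, since C9-O4 has lengthened more.

How far has each bond come? For that we need a scale, and here bond orders are Wiberg bond orders in the IAO basis and charges are IAO charges, at B3LYP-D3(BJ)/def2-SVP. The saddle structure carries a C9-O4 bond order of 0.27 at the transition state and an S5-C8 bond order of 0.58. The same structure carries a C9-N1 bond order of 2.15 and a C8-O4 bond order of 1.52. Measured against each bond's own change, C9-O4 stands at 74% of its change in bond order, and S5-C8 stands at 44% of its change in bond order. The two breaking bonds have made 59% of their change in bond order on average. The blind forecast that the transition state would be central holds: this is a central transition state. As for the course of the changes, along the path the bonds change in one stage.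

What happens to the charge on the atoms of the leaving fragment? The ring oxygen goes from O4 with a charge of -0.30 e at the reactant end of the path to O4 with a charge of -0.44 e at the transition state. The carbonyl carbon goes from C8 with a charge of 0.37 e at the reactant end of the path to C8 with a charge of 0.49 e at the transition state. On the other partner of the broken bond we note S5 with a charge of 0.34 e at the reactant end of the path, then S5 with a charge of 0.13 e at the transition state.

Energies come next, and for them the level is ωB97M-V/def2-TZVP//B3LYP-D3(BJ)/def2-SVP in the gas phase and the energies are given in free energy (low modes after Grimme, 1 atm), unless something else is named; a barrier is counted from the minimum at the reactant end of the path. The balance of the whole step comes to a reaction energy of 13.4 kcal/mol in free energy (low modes after Grimme, 1 atm) between the minima at the two ends of the path at ωB97M-V/def2-TZVP//B3LYP-D3(BJ)/def2-SVP in the gas phase. What does a continuum medium do to the climb? Going from the gas phase to a conductor-like polarizable continuum model of acetonitrile at B3LYP-D3(BJ)/def2-SVP, in electronic energy, lowers the barrier, counted from the reactant at its lowest located minimum, by 3.1 kcal/mol. Going from the gas phase to a conductor-like polarizable continuum model of toluene at B3LYP-D3(BJ)/def2-SVP, in electronic energy, lowers the barrier, counted from the reactant at its lowest located minimum, by 1.6 kcal/mol. We come at last to the height of the climb itself, where the barrier in free energy (low modes after Grimme, 1 atm) above the minimum at the reactant end of the path in the gas phase, always with the saddle point and the minima on both sides as optimised at B3LYP-D3(BJ)/def2-SVP, comes to 30.4 kcal/mol at B3LYP-D3(BJ)/def2-SVP, 29.0 kcal/mol at B3LYP-D3(BJ)/def2-TZVP, 36.8 kcal/mol at M06-2X/def2-TZVP, 36.4 kcal/mol at PBE0-D3(BJ)/def2-TZVP and 37.3 kcal/mol at ωB97M-V/def2-TZVP. The blind forecast of 33.0 kcal/mol for the barrier in free energy (low modes after Grimme, 1 atm) above the minimum at the reactant end of the path at ωB97M-V/def2-TZVP//B3LYP-D3(BJ)/def2-SVP in the gas phase came out 4.3 kcal/mol too low.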